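Which bonds have to be made and broken in `C[C:4]#[N+:5][CH-:8][C:9](C)=[C:3](C)[CH3:1]>>C/[CH:4]=[N:5]/[CH:8]=[C:9](/C)[C:3](C)=[CH2:1]`? H1-C4 has to form and H1-C1 has to break.

As drawn, from left to right, this step is a [1,6] shift of hydrogen from a methyl group, cis to the dipole on the far carbon of the vinyl group, to the nitrile carbon of a C-vinyl nitrile ylide, giving a 2-azatriene.

What does the reactant carry at its reacting atoms? C4 bears a methyl group and is joined by a triple bond to N5, which holds the positive formal charge. C8 holds the negative formal charge, bears one hydrogen and links N5 to C9. C9 bears a methyl group and is joined by a double bond to C3. C3 bears two methyl groups, and one of them is C1, with H1 on it.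

What is new in the product? It has no formal charges. The former H1 stands on C4, whose triple bond to N5 is now a double bond. C1-C3 rises to a double bond, which makes C1 a methylene end. C9-C8 rises to a double bond, and C3-C9 drops to a single bond.

Geometries from B3LYP-D3(BJ)/def2-SVP; on them electronic energies in the gas phase, barriers from the reactant at its lowest located minimum.

Between M06-2X/def2-TZVP and ωB97M-V/def2-TZVP this step's barrier moves by -0.9 kcal/mol: from 16.0 kcal/mol to 15.1 kcal/mol. In its class 166 steps are computed alike, median move -1.0 kcal/mol; eight of ten are found in the span from -1.5 kcal/mol to -0.7 kcal/mol: this step lies inside that span. For a next step computed alike, put the ωB97M-V/def2-TZVP barrier at the M06-2X/def2-TZVP barrier plus the class's median, allowance 0.5 kcal/mol: no fewer than eight of ten counted steps lay within the allowance. If nothing is added, this step's barrier at M06-2X/def2-TZVP is 0.9 kcal/mol off the one at ωB97M-V/def2-TZVP; after the median is added the sum, 15.0 kcal/mol, stands 0.1 kcal/mol away, within the allowance. This step is one of the 166 steps counted.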